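`O=[C:4]([N:6]=[N+:3]=[N-:1])[C:5]1(c2cccc(Cl)c2)CC1`

Start with C5, the carbon next to the carbonyl. It bears a meta-chlorophenyl ring and belongs to a three-membered ring, where two methylene carbons complete the cyclopropane; its remaining bond goes to C4. That gives C5 four carbon neighbours and no hydrogen. C4 is the carbonyl carbon, doubly bonded to an unlabelled oxygen and singly bonded to both C5 and N6. N6 opens the azide chain, which runs from N6 through N3 to N1, with the formal plus charge on N3 and the formal minus charge on N1. The starting molecule with its labels is `O=[C:4]([N:6]=[N+:3]=[N-:1])[C:5]1(c2cccc(Cl)c2)CC1`.

The whole reaction as drawn is `O=[C:4]([N:6]=[N+:3]=[N-:1])[C:5]1(c2cccc(Cl)c2)CC1>>[N:1]#[N:3].O=[C:4]=[N:6][C:5]1(c2cccc(Cl)c2)CC1`. Reading across it, C5-N6 forms, C5-C4 breaks and N6-N3 breaks, all in the same step. C5 therefore moves from carbon to nitrogen, and the azide chain is cut at N6. C4-N6 rises to a double bond, and N3-N1 rises to a triple bond.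

Two molecules come out. N1 and N3 leave as dinitrogen, `N#N`. Everything else stays in one piece, the isocyanate `O=[C:4]=[N:6][C:5]1(c2cccc(Cl)c2)CC1`, whose chain runs from the oxygen through C4 and N6 to C5. C4 now has just two neighbours, the oxygen and N6, and the carbon-oxygen double bond is drawn on both sides of the arrow. The meta-chlorophenyl ring and the three-membered ring both stay on C5, with the chlorine in its original ring position and both methylene carbons still in place. What has changed at C5 is the fourth neighbour: N6 has taken the place of C4. Both products are drawn neutral, with the formal charges of the azide gone.

For this reaction's class there is a card, counted over 58 reactions that we computed ourselves; as drawn, each is a Curtius rearrangement, and each has a path that joins its two ends; all of them start from an acyl azide in which a tertiary carbon shifts (Curtius). The level is ωB97M-V/def2-TZVP//B3LYP-D3(BJ)/def2-SVP in the gas phase, the energies are electronic, and a barrier counts from the minimum at the reactant end of the path. The card's median barrier is 29.3 kcal/mol, and eight of ten of its barriers lie between 28.1 kcal/mol and 31.1 kcal/mol. Tried on its own members, each left out in turn, the median of the others misses the calculated barrier by 1.0 kcal/mol on the mean; 95% of these estimates lie within two kcal/mol. For this reaction the estimate, the median of the other members, is 29.3 kcal/mol. Calculated, the barrier is 29.3 kcal/mol. Among the card's barriers this one lies inside the span that holds eight of ten. The estimate came out exactly right, to the tenth; the card's mean error is 1.0 kcal/mol. At the saddle point, C5-N6 measures 2.16 Å to 2.27 Å in eight of ten of the card's reactions, 2.23 Å by the card's estimate and 2.17 Å in the calculation; C5-C4 measures 1.57 Å to 1.67 Å in eight of ten of the card's reactions, 1.63 Å by the card's estimate and 1.58 Å in the calculation; N6-N3 measures 1.77 Å to 1.81 Å in eight of ten of the card's reactions, 1.79 Å by the card's estimate and 1.77 Å in the calculation. As judged by how far its bonds have changed, the saddle point is early.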